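`C=[CH:6]/[C:8](N)=[C:4](/C)[O:3]C`

On the central double bond of this open-chain diene, C8 carries an amino group and a vinyl group, and C4 carries a methyl group and a methoxy group, bound through its oxygen O3: `C=[CH:6]/[C:8](N)=[C:4](/C)[O:3]C>>C=[CH:6][O:3]C.C[C:4]#[C:8]N`.

Sorted by what happens to the bonds, this step stands with steps that start from one molecule, from a public data set, recomputed alike, in which likewise a carbon-oxygen bond forms, a carbon-carbon bond breaks, a carbon-oxygen bond breaks and a carbon-carbon double bond becomes a triple bond. The sorting looks at the changing bonds and at which of them share an atom, at nothing beyond in the molecule; the members hold up to 10 non-hydrogen atoms.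

The vinyl group is attached through C6, which bears one hydrogen and is double-bonded to a terminal methylene carbon. No atom in the drawing carries a formal charge, and the starting material has no ring. C6, C8, C4 and O3 make a row of atoms, each bonded to the next, and the step joins the two ends of that row. C6-O3 forms, C4-O3 breaks and C8-C6 breaks; C4-C8 rises to a triple bond. At the saddle point the reacting atoms form a ring of four atoms. One molecule goes in and two come out. The new oxygen link on C6 gives methyl vinyl ether, `C=COC`, and the triple bond gives an alkyne, `CC#CN`, whose two ends bear the methyl group and the amino group.

Geometries from B3LYP-D3(BJ)/def2-SVP; on them electronic energies in the gas phase, barriers from the minimum at the reactant end of the path. Between B3LYP/def2-SVP and B3LYP-D3(BJ)/def2-SVP this step's barrier moves by +0.7 kcal/mol: from 89.0 kcal/mol to 89.7 kcal/mol. In its class, 87 steps computed alike, the same change comes to +0.1 kcal/mol in the median and to between -0.6 kcal/mol and +0.7 kcal/mol in eight of ten: this step lies at the upper edge of that span. The class's median move is small, +0.1 kcal/mol, so it is the allowance that counts; for a next step of this class computed alike, add the class's median to its barrier at B3LYP/def2-SVP and allow 0.7 kcal/mol either way for the barrier at B3LYP-D3(BJ)/def2-SVP: in the class itself that held for eight of ten or more of the steps. If nothing is added, this step's barrier at B3LYP/def2-SVP is 0.7 kcal/mol off the one at B3LYP-D3(BJ)/def2-SVP; once the median is added the distance is 0.6 kcal/mol (the sum: 89.1 kcal/mol): within the allowance. This step is itself among the 87 steps counted.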